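Which bonds have to be made and broken here? Read them off the labels in `c1ccc(O)c2C(=O)C3C(c4c([c:6]c(cc4C=3SC[C@@H](C(=O)O)NC(=O)C)CC)OC[CH:5]=[CH2:8])=C(O)c21>>c12c3[c:6]([C@H:5](CO3)[CH2:8])c(CC)cc2C(=C2C(c3c(C(O)=C12)cccc3O)=O)SC[C@@H](C(=O)O)NC(C)=O`. You have to make C5-C6, and C8-C5 falls to a single bond; no bond is drawn as breaking. As drawn, the step is an attack of an aryl radical on an allyl group that closes a five-membered ring.

What sits at the reacting atoms? C6 carries the open valence in the reactant, and its ring neighbours are the carbon bearing the ethyl group and the carbon bearing the ether oxygen. C5 is the inner alkene carbon of the allyl group, with one hydrogen, and it is joined to the methylene next to that oxygen. C8 is the terminal methylene. In the product, C8 is a methylene carbon with the open valence, attached to C5.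

Now, what do you ask of the transition state? How close have C5 and C6 come, and has C8-C5 stretched? The transition state shows C5-C6 of length 2.35 Å in the transition state and a C8-C5 distance of 1.34 Å in the transition structure. Put the other two pictures beside it: for that second bond you have C8-C5 at 1.32 Å at the start of the path and a C8-C5 distance of 1.48 Å at the path's product end. The ring closure itself shows C5-C6 of length 1.53 Å in the path's last minimum.

Now for energies: gas-phase electronic energy is meant, counted from the minimum on the reactant side. A neural network potential named OrbMol v2 produced both energies and geometries. How high is the climb? For this step the calculation returns a barrier of 2.9 kcal/mol. And where does the step land? It comes out with a -32.9 kcal/mol reaction energy, from one end of the path to the other. One starting conformer underlies the barrier. The potential stands in for ωB97M-V/def2-TZVPD.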